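In `O=C1CC[N+:8](=[CH2:5])[N-:3]1.CNC(=O)[CH:4]=[CH2:7]>>CNC(=O)[C@H:4]1[CH2:5][N:8]2CCC(=O)[N:3]2[CH2:7]1`, C5-C4 forms and N3-C7 forms, while C5-N8 drops to a single bond and C4-C7 drops to a single bond.

The step drawn here, read from left to right, is a 1,3-dipolar cycloaddition of an azomethine imine to an alkene.

The first reactant, `[CH2:5]=[N+:8]1CCC(=O)[N-:3]1`, is a five-membered ring made up of N3, N8, two methylene carbons and a carbonyl carbon. N8 carries the positive formal charge and bears C5, a methylene carbon outside the ring, through a double bond. N3 carries the negative formal charge and stands between N8 and the carbonyl carbon of the ring. The second reactant, `[CH2:7]=[CH:4]C(=O)NC`, is an alkene with C7 as its terminal methylene carbon; C4, the other alkene carbon, bears one hydrogen and the methylcarbamoyl group.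

The product, `CNC(=O)[C@H:4]1[CH2:5][N:8]2CCC(=O)[N:3]2[CH2:7]1`, has no formal charge on either nitrogen. It contains two five-membered rings that share the bond between the two nitrogens, and the new ring runs through C4, C5, N8, N3 and C7. C5 is a methylene carbon between N8 and C4, and C7 is a methylene carbon between N3 and C4. C4 bears hydrogen, the methylcarbamoyl group, C5 and C7, and it is drawn with a defined configuration.

The two levels differ in how the energy is computed, not in the structures: the geometries are those of B3LYP-D3(BJ)/def2-SVP; a reaction energy is the difference between the separate, relaxed molecules of the two sides; the energies are electronic, in the gas phase. At M06-2X/def2-TZVP this step's reaction energy is -42.8 kcal/mol; at ωB97M-V/def2-TZVP it is -46.0 kcal/mol; that is a shift of -3.2 kcal/mol. Among the 238 steps counted for this class, shifts run from -3.4 kcal/mol to -2.3 kcal/mol in eight cases of ten, with a median of -2.9 kcal/mol; among those counted, this step lies inside that span. On a further step of the class, the reaction energy at ωB97M-V/def2-TZVP is estimated as the one at M06-2X/def2-TZVP less 2.9 kcal/mol, usually to within 0.6 kcal/mol, as far as that span reaches from the median; what the margin covers is the shift's spread among the counted steps, not the error of either level. On this step: -42.8 kcal/mol less 2.9 kcal/mol gives -45.7 kcal/mol; the value computed at ωB97M-V/def2-TZVP is -46.0 kcal/mol; the two values lie 0.3 kcal/mol apart, inside the margin.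

How often such an estimate holds was counted on some computed cases of the class; for further cases it may hold less often.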